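`Br[C:4](=[CH2:1])[CH:7]=[O:9].CO[C:8](OC)=[CH2:6]`

C1-C8 and O9-C6 are the bonds to be made, and C4-C7, C1-C4, C7-O9 and C8-C6 are the bonds whose order changes, in `Br[C:4](=[CH2:1])[CH:7]=[O:9].CO[C:8](OC)=[CH2:6]>>CO[C:8]1(OC)[CH2:1][C:4](Br)=[CH:7][O:9][CH2:6]1`. The step drawn here, read from left to right, is a hetero-Diels-Alder reaction of a heterodiene with an alkene.

What is the heterodiene? It is `[CH2:1]=[C:4](Br)[CH:7]=[O:9]`, a chain of four atoms running C1, C4, C7, O9. C1 is a methylene end, double-bonded to C4. C4 bears a bromine atom and is singly bonded to C7. C7 is an aldehyde carbon with one hydrogen, double-bonded to O9.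

What is the alkene? It is `[CH2:6]=[C:8](OC)OC`. C6 is its methylene end, double-bonded to C8, and C8 bears two methoxy groups.

Which ends are joined? C1, the methylene end of the heterodiene, bonds to C8, the carbon with the two methoxy groups. O9 bonds to C6, the methylene end of the alkene.

What becomes of the bonds already present? C4-C7 rises to a double bond. C1-C4 drops to a single bond, C7-O9 drops to a single bond, and C8-C6 drops to a single bond. No bond breaks outright, and the bromine atom, both methoxy groups and the hydrogen on C7 stay on their carbons.

What is new in the product? `CO[C:8]1(OC)[CH2:6][O:9][CH:7]=[C:4](Br)[CH2:1]1` holds a ring of six atoms, one of them oxygen, closed by the two new bonds. C1 and C6 are now ring methylene groups, C8 is a saturated ring carbon with its two methoxy groups, C4 carries its bromine on the new double bond to C7, and O9 is a ring ether oxygen between C7 and C6.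

Both barriers are electronic energies in the gas phase, counted from the separated molecules, on geometries from B3LYP-D3(BJ)/def2-SVP. +0.7 kcal/mol: by so much this step's barrier moves from M06-2X/def2-TZVP, 35.2 kcal/mol, to ωB97M-V/def2-TZVP, 35.9 kcal/mol. The 153 steps of its class computed alike show +0.4 kcal/mol in the median for that change, eight of ten between 0.0 kcal/mol and +0.8 kcal/mol: this step lies inside that span. Between M06-2X/def2-TZVP and ωB97M-V/def2-TZVP the class's median move is small, +0.4 kcal/mol: on a next step of this class computed alike it is the allowance that counts: 0.4 kcal/mol around the barrier at M06-2X/def2-TZVP with the median added, as in eight of ten or more of these steps. For this step too the sum came within the allowance: 35.6 kcal/mol, 0.3 kcal/mol from its barrier at ωB97M-V/def2-TZVP.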